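The forecaster's first thought went to how the two structures would map onto each other. The step is drawn as `c1ccc(C[C@H:4]([CH:1]=[CH2:7])[S:5][C:9]#[N:2])cc1>>c1ccc(C/[CH:4]=[CH:1]\[CH2:7][N:2]=[C:9]=[S:5])cc1`. As drawn, from left to right, this step is a [3,3]-sigmatropic rearrangement of an allylic cyanate or thiocyanate to an isocyanate or isothiocyanate.

In the reactant, C4 carries the benzyl group, a hydrogen, S5 and C1, and C1 is doubly bonded to the terminal carbon C7. S5 is joined to C9, and C9 is triply bonded to N2, the end of the chain. In the product, N2 is bonded to C7, C9 is doubly bonded to both N2 and S5, and the double bond of the carbon chain lies between C4 and C1. The benzyl group lies outside the reacting atoms and is drawn alike on both sides. N2-C7 forms and S5-C4 breaks. C1-C7 drops to a single bond, C4-C1 rises to a double bond and C9-S5 rises to a double bond. The reacting atoms N2, C9, S5, C4, C1 and C7 form a ring of six atoms at the transition state.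

The forecaster reasoned that all of these changes would run in one motion around that ring. The forecaster thought that the secondary carbon C4 would make the sulfur-carbon bond weaker than at a primary carbon. The forecaster reasoned that C4 should also tolerate partial positive character in a somewhat dissociative transition state. The forecaster argued that the internal, disubstituted alkene of the product should favour the step. The forecaster assumed that the isothiocyanate connectivity would be the more stable arrangement of the heteroatom chain. The forecaster expected these effects to lower the barrier relative to the unsubstituted parent. From them the forecaster inferred a figure for the barrier. The forecaster reasoned that bond breaking at sulfur would need to be advanced before nitrogen could reach C7. The forecaster pictured S5-C4 stretched far beyond its normal length and N2-C7 still long at the transition state. The forecaster judged each of these bonds to stand roughly midway between its bonded and nonbonded values. The forecaster concluded that the transition state would be central.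

What does the calculation make of the saddle point itself? The optimised structure carries a single imaginary frequency of 258i cm-1. How long is the breaking bond there? The stretch begins from S5-C4 measuring 1.89 Å at the reactant end of the path. The saddle point has S5-C4 measuring 2.66 Å at the transition state. The forecast of 2.50 Å for S5-C4 was 0.16 Å too short.

And the forming bond? The product of the path has N2-C7 measuring 1.44 Å at the product end of the path. The optimised saddle point shows N2-C7 measuring 2.17 Å at the transition state. The forecast of 2.20 Å for N2-C7 was 0.03 Å too long, which counts as a hit. The motion across the saddle point is shared out as well: N2-C7 makes up 74% of the stretching of the two forming and breaking bonds in the imaginary mode, and S5-C4 makes up 26% of the stretching of the two forming and breaking bonds in the imaginary mode.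

How is the bonding distributed around the ring? Here the charges are IAO charges and the bond orders are of Wiberg's kind, in the IAO basis, at B3LYP-D3(BJ)/def2-SVP. The two bonds that form and break show a bond order of 0.29 for N2-C7 at the transition state and a bond order of 0.28 for S5-C4. On the heteroatom side the ring has a bond order of 1.51 for C9-S5 and a bond order of 2.41 for N2-C9. On the carbon side it has a bond order of 1.49 for C4-C1 and a bond order of 1.46 for C1-C7.

The ends of the new bond start with -0.23 e on N2 at the reactant end of the path and -0.27 e on C7. The saddle point has -0.30 e on N2 at the transition state and -0.15 e on C7. The sulfur atom goes from 0.21 e on S5 at the reactant end of the path to -0.03 e on S5 at the transition state.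

How far has each bond come at that point? N2-C7 has covered 29% of the way to its product bond order, and S5-C4 has covered 69% of the way to its product bond order. On average the two forming and breaking bonds stand at 49% of their change in bond order. The blind forecast that the transition state would be central holds: the saddle point is central. At the transition state, S5-C4 is further along than N2-C7. Along the path S5-C4 changes before N2-C7, and the path runs in one stage.

What remains is the energy of the step. For all that comes now, energies are given in electronic energy at M06-2X/def2-TZVP//B3LYP-D3(BJ)/def2-SVP in the gas phase and a barrier is counted from the minimum at the reactant end of the path, unless something else is named. Between the two ends the calculation places a reaction energy of -5.5 kcal/mol at M06-2X/def2-TZVP//B3LYP-D3(BJ)/def2-SVP in the gas phase, in electronic energy, between the minima at the two ends of the path. The climb to the saddle point comes out as a barrier of 25.3 kcal/mol at M06-2X/def2-TZVP//B3LYP-D3(BJ)/def2-SVP in the gas phase, in electronic energy, above the minimum at the reactant end of the path. The blind forecast of 26.0 kcal/mol for the barrier in electronic energy above the minimum at the reactant end of the path at M06-2X/def2-TZVP//B3LYP-D3(BJ)/def2-SVP in the gas phase was 0.7 kcal/mol too high, which counts as a hit.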